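Bonds to make in `C1C[N+:1]([O-:9])=[CH:5]C1.CS(=O)(=O)[C:6]#[N:7]>>CS(=O)(=O)[C:6]1=[N:7][C@@H:5]2CCC[N:1]2[O:9]1`: C5-N7 and O9-C6, with no bond to break outright. The step drawn here, read from left to right, is a 1,3-dipolar cycloaddition of a nitrone to a nitrile.

The nitrone `[O-:9][N+:1]1=[CH:5]CCC1` is a five-membered ring of one nitrogen and four carbons. Its N1 carries a formal plus charge, a double bond to C5, a ring methylene and O9, and O9 carries the formal minus charge. C5 has one hydrogen and one ring methylene besides N1. The nitrile `CS(=O)(=O)[C:6]#[N:7]` has a methylsulfonyl group on C6, and C6 is joined to N7 by a triple bond. N7 is a terminal atom with nothing else on it. The product `CS(=O)(=O)[C:6]1=[N:7][C@@H:5]2CCC[N:1]2[O:9]1` is a neutral bicycle: two five-membered rings sharing one carbon-nitrogen bond. One is the carbon ring of the nitrone with its nitrogen; the other is new. C5-N7 closes one side of the new ring and O9-C6 the other, giving a ring of O9, N1, C5, N7 and C6. C5-N1 drops to a single bond, and N7-C6 drops to a double bond. C5 now carries four different neighbours: hydrogen, N1, N7 and a ring methylene, and it is drawn as a stereocentre. C6 carries the methylsulfonyl group, O9 and its double bond to N7. The formal charges on N1 and O9 are gone on the product side.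

By reaction energy is meant the difference between the separate, relaxed molecules of the two sides; one set of geometries, optimised at B3LYP-D3(BJ)/def2-SVP, serves both levels; electronic energies in the gas phase are used throughout. At B3LYP/def2-SVP this step's reaction energy is -27.9 kcal/mol; at B3LYP-D3(BJ)/def2-SVP it is -34.1 kcal/mol: the reaction energy shifts by -6.2 kcal/mol. Within the class, over 67 counted steps, the median shift is -5.8 kcal/mol, with eight of ten between -6.9 kcal/mol and -4.8 kcal/mol; among those counted, this step lies inside that span. For a further step of this class, take 5.8 kcal/mol off the value at B3LYP/def2-SVP, and the result estimates that step's reaction energy at B3LYP-D3(BJ)/def2-SVP, give or take 1.1 kcal/mol, as far as that span reaches from the median; it is the shift's spread that the margin measures: how near either level comes to the true value is another matter. For this step the rule yields -27.9 kcal/mol less 5.8 kcal/mol, that is -33.7 kcal/mol, where B3LYP-D3(BJ)/def2-SVP gives -34.1 kcal/mol; the two values lie 0.4 kcal/mol apart, inside the margin.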